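Start with the ring of six atoms in which the bonds change, and read it off the reaction as drawn: `COC(=O)[c:9]1o[cH:2][cH:4][cH:6]1.c1coc([CH:3]=[O:1])n1>>COC(=O)[C@@:9]12O[C@@H:2]([CH:4]=[CH:6]1)[O:1][C@H:3]2c1ncco1`. As drawn, from left to right, this step is a hetero-Diels-Alder reaction of a diene with a heterodienophile. Go round that ring and you meet C9, C6, C4, C2, O1 and C3, and then you are back at C9. Where do these atoms come from? The molecule `COC(=O)[c:9]1[cH:6][cH:4][cH:2]o1` carries an ester group on a five-membered ring with one oxygen in it. C9, C6, C4 and C2 are the four carbons of that ring, and C9 is the one that bears the ester group. The molecule `[O:1]=[CH:3]c1ncco1` supplies its aldehyde group: C3 is the carbon, O1 the oxygen.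

What has to change? Two bonds form, C9-C3 and C2-O1. In the drawn product, C3-O1 drops to a single bond, C9-C6 and C4-C2 each drop to a single bond, and C6-C4 rises to a double bond. The transition state of this path is endo.

Now your questions. How high is the barrier? From where do you count it? And what becomes of the number when you keep the same geometries and change the method?

Let us fix a convention. Unless something else is named, barriers are counted from the separated molecules and given in electronic energy, in the gas phase, at ωB97M-V/def2-TZVP//B3LYP-D3(BJ)/def2-SVP. On that count the calculation gives a 22.6 kcal/mol barrier above the separated molecules, in electronic energy at ωB97M-V/def2-TZVP//B3LYP-D3(BJ)/def2-SVP in the gas phase.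

Is there another place to start? Yes: the two partners also form a complex, the minimum at the reactant end of the path. Take that minimum as your start and you get a 29.4 kcal/mol barrier above the complex of the two partners, in electronic energy at ωB97M-V/def2-TZVP//B3LYP-D3(BJ)/def2-SVP in the gas phase.

How far apart do the two starting points lie at the level of the geometry itself? Counted from the complex of the two partners the barrier in electronic energy at B3LYP-D3(BJ)/def2-SVP in the gas phase is 9.7 kcal/mol higher than counted from the separated molecules. Keep basis-set superposition in mind: with a double-zeta basis, partners that sit close use each other's basis functions, so the complex and the saddle point both come out a few kcal/mol too low relative to the separated molecules.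

Now go back to the separated molecules and change the method alone. What does each one give? On the geometries optimised at B3LYP-D3(BJ)/def2-SVP, the saddle point's and those of the minima on both sides, the barrier in electronic energy above the separated molecules in the gas phase comes to 23.0 kcal/mol at B3LYP-D3(BJ)/def2-SVP, 30.6 kcal/mol at B3LYP/6-31G(d), 25.4 kcal/mol at ωB97X-D/6-311+G(d,p), 27.0 kcal/mol at ωB97X-D/def2-TZVP and 22.6 kcal/mol at ωB97M-V/def2-TZVP.

How far does each of these move from the level that made the geometries? Take them one at a time. With B3LYP-D3(BJ)/def2-SVP as the reference, B3LYP/6-31G(d)//B3LYP-D3(BJ)/def2-SVP gives a barrier, counted from the separated molecules, that is 7.6 kcal/mol higher, in electronic energy in the gas phase. Next, with B3LYP-D3(BJ)/def2-SVP as the reference, ωB97X-D/6-311+G(d,p)//B3LYP-D3(BJ)/def2-SVP gives a barrier, counted from the separated molecules, that is 2.4 kcal/mol higher, in electronic energy in the gas phase. And then, with B3LYP-D3(BJ)/def2-SVP as the reference, ωB97X-D/def2-TZVP//B3LYP-D3(BJ)/def2-SVP gives a barrier, counted from the separated molecules, that is 4.0 kcal/mol higher, in electronic energy in the gas phase.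

Where does the step lead? The path has a reaction energy that comes to 20.8 kcal/mol between the minima at the two ends of the path, in electronic energy at B3LYP-D3(BJ)/def2-SVP in the gas phase. The step has a reaction energy that comes to 11.4 kcal/mol between the minima at the two ends of the path, in electronic energy at ωB97M-V/def2-TZVP//B3LYP-D3(BJ)/def2-SVP in the gas phase.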